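Student: What happens in `C[N+:4](=[CH2:1])[CH-:3][C:8]1=[C:5]([CH3:2])CCC1>>C[N:4]([CH3:1])/[CH:3]=[C:8]1/CCC[C:5]1=[CH2:2]`, and how do I think it through from the drawing?

Tutor: Start with the bonds that the drawing changes at the hydrogen: H2-C2 breaks and H2-C1 forms. The step drawn here, read from left to right, is a [1,6] shift of hydrogen from a methyl group, cis to the dipole on the far carbon of the vinyl group, to the methylene end of a vinyl azomethine ylide, giving an N-methyl-1-aminodiene. Now read the surroundings of those atoms. C2 is the methyl carbon on C5, and C5 is double-bonded to C8. The ring has five carbons. C8 carries C3, which bears the formal negative charge, and C3 is bonded to N4, which bears the formal positive charge. N4 also holds a methyl group and is double-bonded to C1, the methylene end. The chain between the two carbons that exchange the hydrogen is therefore C5, C8, C3, N4.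

The bond pattern along that chain changes as well. In the drawn product, C2-C5 and C8-C3 are double bonds, while C5-C8 and N4-C1 are single bonds.

So what does the saddle point look like? How long are the two bonds to H2 there, and which has come further? The optimised structure has lengths of 1.51 Å for H2-C1 and 1.30 Å for H2-C2 at the transition state. For a measure of progress, note that by bond order is meant the Wiberg bond order in the IAO basis, by charge the IAO charge, at B3LYP-D3(BJ)/def2-SVP. In the calculation, H2-C1 stands at 37% of its change in bond order at the transition state, and H2-C2 stands at 39% of its change in bond order. H2-C2 and H2-C1 are about equally far along at the transition state.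

Does the charge on the travelling hydrogen change on the way? The calculation has H2 with a charge of 0.13 e at the reactant end of the path and H2 with a charge of 0.13 e at the transition state.

Where between the two ends does this point lie? The transition state is early, and the path has a single stage.

How high is the climb? Here the level is PBE0-D3(BJ)/def2-SVP//B3LYP-D3(BJ)/def2-SVP in the gas phase, energies are told in electronic energy and a barrier is measured from the minimum at the reactant end of the path, save where something else is named. The passage of H2 costs a barrier of 3.6 kcal/mol at PBE0-D3(BJ)/def2-SVP//B3LYP-D3(BJ)/def2-SVP in the gas phase, in electronic energy, above the minimum at the reactant end of the path.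

And where does the step end? The calculation closes it with a -19.7 kcal/mol reaction energy at PBE0-D3(BJ)/def2-SVP//B3LYP-D3(BJ)/def2-SVP in the gas phase, in electronic energy, between the minima at the two ends of the path.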